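We begin with the ring of five atoms that the reacting atoms form at the saddle point, and for that we need the whole step on the board: `[N-:1]=[N+:6]=[O:2].COC(=O)O[CH:9]=[C:4](C)C>>COC(=O)O[C@H:9]1[N:1]=[N:6][O:2][C:4]1(C)C`. The step drawn here, read from left to right, is a 1,3-dipolar cycloaddition of nitrous oxide to an alkene. Let us read the two partners slowly. In `[N-:1]=[N+:6]=[O:2]` the chain runs N1, N6, O2, with N6 in the middle and carrying the positive formal charge, while N1 carries the negative one. In `COC(=O)O[CH:9]=[C:4](C)C` the double bond joins C9 and C4. C9 bears one hydrogen and the oxygen of the carbonate group, and C4 bears two methyl groups.

Now we match the ends. On the right, O2 is bonded to C4 and N1 is bonded to C9, which means two bonds form: O2-C4 and N1-C9. C4-C9 drops to a single bond, and O2-N6 drops to a single bond. The drawn product closes its ring through C9, N1, N6, O2 and C4, and the carbonate group stays on C9.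

The saddle point and the minima on both sides were optimised at B3LYP-D3(BJ)/def2-SVP, and every other level here is a single point on those geometries. This leaves us with open questions. How high is the barrier at the level of the optimisation? What do the other two levels give for it? And what do all three give for the reaction energy?

Before the first energy, we agree on a convention: unless the sentence names something else, read every energy as electronic energy at B3LYP-D3(BJ)/def2-SVP in the gas phase and every barrier as measured from the separated molecules. The calculation finds a 24.9 kcal/mol barrier in electronic energy above the separated molecules at B3LYP-D3(BJ)/def2-SVP in the gas phase. Between the two sides of the step stands a -7.6 kcal/mol reaction energy in electronic energy between the separate, relaxed molecules of the two sides at B3LYP-D3(BJ)/def2-SVP in the gas phase.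

Next we keep the basis set and take another functional. On those geometries we arrive at a 25.7 kcal/mol barrier in electronic energy above the separated molecules at PBE0-D3(BJ)/def2-SVP//B3LYP-D3(BJ)/def2-SVP in the gas phase. For the two sides of the step we now write a -11.9 kcal/mol reaction energy in electronic energy between the separate, relaxed molecules of the two sides at PBE0-D3(BJ)/def2-SVP//B3LYP-D3(BJ)/def2-SVP in the gas phase. With B3LYP-D3(BJ)/def2-SVP as the reference, PBE0-D3(BJ)/def2-SVP//B3LYP-D3(BJ)/def2-SVP moves the barrier, counted from the separated molecules, by no more than 0.8 kcal/mol, in electronic energy in the gas phase: the two values count as about the same.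

Then we take a third functional with another basis set. On the same geometries we arrive at a 30.2 kcal/mol barrier in electronic energy above the separated molecules at ωB97M-V/def2-TZVP//B3LYP-D3(BJ)/def2-SVP in the gas phase. For the two sides of the step we write a -13.6 kcal/mol reaction energy in electronic energy between the separate, relaxed molecules of the two sides at ωB97M-V/def2-TZVP//B3LYP-D3(BJ)/def2-SVP in the gas phase. With B3LYP-D3(BJ)/def2-SVP as the reference, ωB97M-V/def2-TZVP//B3LYP-D3(BJ)/def2-SVP gives a barrier, counted from the separated molecules, that is 5.3 kcal/mol higher, in electronic energy in the gas phase.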